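`C[C:9]1=[CH:8][CH2:11][CH:2]=[C:1](c2ncco2)[CH2:6]1`

H11-H6 has to be made, and H11-C11 and C6-H6 have to be broken, with the labels as they stand in the reaction as drawn: `C[C:9]1=[CH:8][CH2:11][CH:2]=[C:1](c2ncco2)[CH2:6]1>>C[c:9]1[cH:8][cH:11][cH:2][c:1](-c2ncco2)[cH:6]1.[H][H]`. As drawn, from left to right, this step is a loss of dihydrogen from a cyclohexa-1,4-diene to an arene.

The left side is one molecule, a six-membered carbon ring with two substituents. C9 bears a methyl group. C1 bears a five-membered ring of three carbons, one nitrogen and one oxygen, attached through its carbon between the nitrogen and the oxygen. C11 and C6 are the methylene carbons of the six-membered ring, each with two hydrogens: H11 is one of the pair on C11, and H6 is one of the pair on C6. C11 has C2 and C8 as its ring neighbours, and C6 has C1 and C9. C8-C9 and C1-C2 are drawn double in the diene, while C11-C8, C11-C2, C9-C6 and C6-C1 are drawn single. The right side holds two molecules. One is dihydrogen, made of H11 and H6. The other is the arene, in which each of those six ring bonds is drawn as an arene bond. There, C11 and C6 carry one hydrogen each, and C6 stands between the methyl-bearing C9 and the C1 that bears the five-membered ring.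

The two levels differ in how the energy is computed, not in the structures: the geometries are those of B3LYP-D3(BJ)/def2-SVP; a reaction energy is the difference between the separate, relaxed molecules of the two sides; all energies are electronic energies in the gas phase. For this step the calculation gives a reaction energy of -0.5 kcal/mol at B3LYP/def2-SVP and of 0.8 kcal/mol at B3LYP-D3(BJ)/def2-SVP: the reaction energy shifts by +1.3 kcal/mol; the two levels give the reaction energy opposite signs. Among the 117 steps counted for this class, the shift has its median at +1.3 kcal/mol; +1.2 kcal/mol to +1.9 kcal/mol holds eight of ten; this step, one of those counted, lies inside that span. For a further step in this class, its reaction energy at B3LYP/def2-SVP plus 1.3 kcal/mol stands for the one at B3LYP-D3(BJ)/def2-SVP, with a margin of 0.6 kcal/mol, that span's farthest reach from its median; the margin tells how well the one level can stand in for the other in this class, not how accurate either is. On this step -0.5 kcal/mol plus 1.3 kcal/mol gives 0.8 kcal/mol, which is the value computed at B3LYP-D3(BJ)/def2-SVP to the tenth.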